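`CC[C:8]#[N+:5][N-:9]c1ccccc1.CC(=O)[C:3]#[CH:4]`

C8-C3 and N9-C4: are these the bonds to be made in `CC[C:8]#[N+:5][N-:9]c1ccccc1.CC(=O)[C:3]#[CH:4]>>CC[c:8]1[n:5][n:9](-c2ccccc2)[cH:4][c:3]1C(C)=O`, and does any bond break outright?

As drawn, from left to right, this step is a 1,3-dipolar cycloaddition of a nitrile imine to an alkyne.

What are the two molecules on the left? The nitrile imine is built on a chain of three atoms, C8, N5 and N9. C8 is joined to N5 by a triple bond and carries an ethyl group. N5 carries a formal positive charge and no substituent. N9 carries a formal negative charge and a phenyl group. The alkyne has its triple bond between C3 and C4. C3 carries an acetyl group, and C4 is a terminal carbon with one hydrogen.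

What stands on the right? There is one molecule, with no formal charges. It holds a five-membered ring with two neighbouring nitrogen atoms.

Which atoms of the two partners are joined? C8-C3 is a new bond, from the ethyl-bearing end of the chain to the acetyl-bearing carbon of the alkyne. N9-C4 is a new bond, from the phenyl-bearing nitrogen to the carbon with the hydrogen.

Does anything break? No atom leaves either molecule, and no bond is gone outright. C8-N5 and C3-C4 are drawn as triple bonds on the left and stand as ring bonds on the right, neither of them still triple.

The geometries come from B3LYP-D3(BJ)/def2-SVP and stay the same at both levels; the energies are electronic, in the gas phase; reaction energies are differences between the separate, relaxed molecules of the two sides.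

This step's reaction energy reads -114.0 kcal/mol at B3LYP-D3(BJ)/def2-SVP and -105.5 kcal/mol at B3LYP-D3(BJ)/def2-TZVP; that is a shift of +8.5 kcal/mol.

For this class (384 counted steps), the shift has a median of +8.7 kcal/mol, eight of ten from +7.9 kcal/mol to +10.2 kcal/mol; this step is among those counted and lies inside that span.

For a further step in this class, add 8.7 kcal/mol to its reaction energy at B3LYP-D3(BJ)/def2-SVP to estimate the one at B3LYP-D3(BJ)/def2-TZVP, with a margin of 1.5 kcal/mol, that span's farthest reach from its median; what the margin covers is the shift's spread among the counted steps, not the error of either level.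

Worked on this step, -114.0 kcal/mol plus 8.7 kcal/mol makes -105.3 kcal/mol; at B3LYP-D3(BJ)/def2-TZVP the calculation gives -105.5 kcal/mol; the two values lie 0.2 kcal/mol apart, inside the margin.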